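How far along its path does the saddle point of this step lie, and where does that place stand among the steps of its class?

At the reactant end of the path no bond has started to change, and the reaction as drawn is `O=c1o[cH:6][cH:4][cH:9][cH:7]1.c1coc([C:5]#[CH:1])c1>>O=C1O[C@H:6]2[CH:4]=[CH:9][C@@H:7]1[CH:1]=[C:5]2c1ccco1`. The step drawn here, read from left to right, is a Diels-Alder reaction of a 2-pyrone with an alkyne.

The pyrone, `O=c1o[cH:6][cH:4][cH:9][cH:7]1`, is a six-membered ring of five carbons and one oxygen. Its carbonyl carbon stands between the ring oxygen and C7, and on the other side of the ring oxygen stands C6. C4 and C9 complete the ring, which gives an unbroken chain of four labelled carbons: C6, C4, C9, C7. Each of these carries one hydrogen. The two ends of the chain have different neighbours: C6 sits next to the ring oxygen, and C7 sits next to the carbonyl carbon of the ester group.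

The alkyne, `c1coc([C:5]#[CH:1])c1`, has C5 and C1 joined by a triple bond. C1 is the terminal carbon and carries one hydrogen. C5 carries a furan ring, attached through the furan carbon next to the furan oxygen.

Two bonds form. C7-C1 joins the chain end beside the carbonyl carbon to the terminal carbon of the alkyne. C6-C5 joins the chain end beside the ring oxygen to the carbon that carries the furan ring. No bond is drawn as breaking. Within the pyrone, C4-C6 and C7-C9 each drop to a single bond, and C9-C4 rises to a double bond. C1-C5 drops from a triple to a double bond.

The product is `O=C1O[C@H:6]2[CH:4]=[CH:9][C@@H:7]1[CH:1]=[C:5]2c1ccco1`. In it, C6 and C7 are bridgeheads linked by three bridges of two atoms each. The first bridge is C4 and C9 with their double bond, the second is C5 and C1 with theirs, and the third is the ring oxygen and the carbonyl carbon of the ester group, which stays intact. C6 still holds the ring oxygen and one hydrogen, and C7 still holds the carbonyl carbon and one hydrogen. The furan ring stays on C5, which is now bonded to C6, and the hydrogen stays on C1, which is now bonded to C7.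

A bond's progress is the share made of its change in Wiberg bond order from end to end of the path; the energies, electronic, in the gas phase, at B3LYP-D3(BJ)/def2-SVP, count from the complex of the two partners. This step's barrier is 24.4 kcal/mol and its reaction energy -31.8 kcal/mol. The saddle point has C7-C1 at 2.20 Å (bond order 0.35) and C6-C5 at 2.27 Å (bond order 0.31). There the two forming bonds have come 33% of their way on the mean; in its class, 375 steps computed alike, the median is 33% and eight of ten lie between 31% and 34%: this step lies at that median. Of these steps the half with a reaction energy of -32.2 kcal/mol or under has its saddle points at a median of 32%, the other half at 34%: in this class the bonds have come less far at the saddle points of the more downhill steps; this step is of the less downhill half. Three classes, computed alike and ordered by their median reaction energies, each with that median and, behind it, the median of how far the bonds have come at its saddle points: 156 steps of the kind a reduction of a carbonyl group by a borane (hydride from boron to carbon): -41.2 kcal/mol, 31%; this step's own class, 375 steps: -32.2 kcal/mol, 33%; 155 steps of the kind a 1,3-borotropic shift of an allylboron compound: +4.5 kcal/mol, 54%. On a next step of this step's class allow for 2 points to either side of the class's median: eight of ten or more of its steps lie within that; less far the more downhill that next step is.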